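`O=c1o[cH:2][cH:1][cH:8][c:5]1F.Br[C:3]#[CH:4]`

Start with what sits on the reacting atoms. In the pyrone ring, C5 carries the fluorine and stands next to the carbonyl carbon, while C2 carries a hydrogen and stands next to the ring oxygen. On the alkyne, C3 carries the bromine and C4 carries a hydrogen. The step is drawn as `O=c1o[cH:2][cH:1][cH:8][c:5]1F.Br[C:3]#[CH:4]>>O=C1O[C@H:2]2[CH:1]=[CH:8][C@:5]1(F)[C:3](Br)=[CH:4]2`. As drawn, from left to right, this step is a Diels-Alder reaction of a 2-pyrone with an alkyne. Two new bonds form, C5-C3 and C2-C4. The product is a bridged ring system with one double bond between C1 and C8 and another between C3 and C4, and the bromine stays on C3.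

What would a chemist make of this from the drawing alone? The forecaster reasoned that the pyrone must give up some stabilization from its conjugated ring, and it expected this to push the barrier above that of a simple open-chain diene. The forecaster thought that the alkyne would be a reluctant partner because its linear geometry would have to bend. The forecaster judged that the bromine would bring no strong activation. The forecaster reasoned that trading two pi bonds for two sigma bonds would release energy. It expected the bridged bicyclic lactone and the lost delocalization of the pyrone to take some of that back.

Now for the calculation. What follows is electronic energy at ωB97M-V/def2-TZVP on geometries from B3LYP-D3(BJ)/def2-SVP in the gas phase wherever nothing else is named, with each barrier counted from the separated molecules. The saddle point stands at a 21.7 kcal/mol barrier in electronic energy above the separated molecules at ωB97M-V/def2-TZVP//B3LYP-D3(BJ)/def2-SVP in the gas phase. The blind forecast of 27.0 kcal/mol for the barrier in electronic energy above the separated molecules at ωB97M-V/def2-TZVP//B3LYP-D3(BJ)/def2-SVP in the gas phase came out 5.3 kcal/mol too high.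

The next kind of energy gives a 22.3 kcal/mol barrier in electronic energy with zero-point energy above the separated molecules at ωB97M-V/def2-TZVP//B3LYP-D3(BJ)/def2-SVP in the gas phase. Going from electronic energy to electronic energy with zero-point energy at B3LYP-D3(BJ)/def2-SVP in the gas phase moves the barrier, counted from the separated molecules, by 0.6 kcal/mol, which counts as about the same.

The enthalpy of activation is the difference in heat content between the transition state and the starting molecules. Here the step has a 21.6 kcal/mol barrier in enthalpy above the separated molecules at ωB97M-V/def2-TZVP//B3LYP-D3(BJ)/def2-SVP in the gas phase.

Free energy is the figure a synthetic chemist tends to reach for, and the step then shows a 33.8 kcal/mol barrier in free energy (harmonic, 1 atm) above the separated molecules at ωB97M-V/def2-TZVP//B3LYP-D3(BJ)/def2-SVP in the gas phase. Treating the low modes separately gives a 34.2 kcal/mol barrier in free energy (low modes after Grimme, 1 atm) above the separated molecules at ωB97M-V/def2-TZVP//B3LYP-D3(BJ)/def2-SVP in the gas phase. Changing the standard state gives a 32.3 kcal/mol barrier in free energy (low modes after Grimme, 1 M) above the separated molecules at ωB97M-V/def2-TZVP//B3LYP-D3(BJ)/def2-SVP in the gas phase, and the harmonic treatment on that footing gives a 31.9 kcal/mol barrier in free energy (harmonic, 1 M) above the separated molecules at ωB97M-V/def2-TZVP//B3LYP-D3(BJ)/def2-SVP in the gas phase. Going from electronic energy to free energy (low modes after Grimme, 1 M) at B3LYP-D3(BJ)/def2-SVP in the gas phase raises the barrier, counted from the separated molecules, by 10.6 kcal/mol.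

The two partners also form a complex at the reactant end of the path, and that gives a second place to start counting. From there the calculation has a 25.1 kcal/mol barrier in electronic energy above the complex of the two partners at ωB97M-V/def2-TZVP//B3LYP-D3(BJ)/def2-SVP in the gas phase. The same start gives a 27.0 kcal/mol barrier in free energy (low modes after Grimme, 1 M) above the complex of the two partners at ωB97M-V/def2-TZVP//B3LYP-D3(BJ)/def2-SVP in the gas phase.

Then there is the distance between the two zeros. Counted from the complex of the two partners the barrier in electronic energy at B3LYP-D3(BJ)/def2-SVP in the gas phase is 4.7 kcal/mol higher than counted from the separated molecules. Keep basis-set superposition in mind: with a double-zeta basis, partners that sit close use each other's basis functions, so the complex and the saddle point both come out a few kcal/mol too low relative to the separated molecules.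

Last comes where the step leads. The step has a -41.1 kcal/mol reaction energy in electronic energy between the minima at the two ends of the path at ωB97M-V/def2-TZVP//B3LYP-D3(BJ)/def2-SVP in the gas phase. The path shows a -37.5 kcal/mol reaction energy in electronic energy between the minima at the two ends of the path at B3LYP-D3(BJ)/def2-SVP in the gas phase. The two sides show a -44.5 kcal/mol reaction energy in electronic energy between the separate, relaxed molecules of the two sides at ωB97M-V/def2-TZVP//B3LYP-D3(BJ)/def2-SVP in the gas phase. The blind forecast of -22.0 kcal/mol for the reaction energy in electronic energy between the separate, relaxed molecules of the two sides at ωB97M-V/def2-TZVP//B3LYP-D3(BJ)/def2-SVP in the gas phase came out 22.5 kcal/mol too high.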